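Which bonds have to be made and broken in `C[C:8](=O)[CH:7](N)/[N:3]=[CH:9]\O>>C[C:8](=O)[CH:9](O)/[N:3]=[CH:7]\N`, and what margin do I keep on a further step of this sort?

The bond to make is C9-C8, and the bond to break is C8-C7. The steps classed with this one are steps that start from one molecule, taken from two public data sets and computed anew; they share one pattern of bonds with it: a carbon-carbon bond forms, a carbon-carbon bond breaks, a carbon-nitrogen single bond becomes a double bond and a carbon-nitrogen double bond becomes a single bond. For the class it counts which bonds change and which of them share an atom, nothing else in the molecule; no member has more than 10 non-hydrogen atoms.

Start with the reactant, an open chain of eight non-hydrogen atoms with no formal charge on any atom. At one end stands C8, the carbon of an acetyl group, which carries a methyl group and a carbonyl oxygen. C8 is bonded to C7, and C7 carries one hydrogen and an amino group. C7 is singly bonded to N3, which bears no hydrogen. N3 is double-bonded to C9, and C9 carries one hydrogen and a hydroxyl group. C7 and C9 are both neighbours of N3, and C8 is the atom that changes its carbon partner between them. At N3 the double bond changes sides: C7-N3 rises to a double bond and C9-N3 drops to a single bond. At the saddle point the reacting atoms C7, C8, C9 and N3 form a ring of four atoms. New in the product is the acetyl group on C9, which bears it beside its hydroxyl group and hydrogen, while C7, with its amino group and hydrogen, is now the doubly bonded carbon at N3.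

Measured from the minimum at the reactant end of the path, the two barriers share one level, B3LYP-D3(BJ)/def2-SVP, which also gave geometries and harmonic frequencies; the gas counts as ideal, 1 atm, 298.15 K; in this class one molecule passes through the saddle point. To reach a free energy of activation the electronic barrier is corrected for zero-point energy, for thermal enthalpy and, through minus the temperature times its change, for entropy. This step's barrier goes from 64.7 kcal/mol in electronic energy to 62.2 kcal/mol in free energy: by -2.5 kcal/mol. 139 of this class's steps give a median correction of -2.2 kcal/mol; their middle four fifths span -4.0 kcal/mol to -0.6 kcal/mol; the step told here lies inside that range. With only the electronic barrier of a further step in hand: take off 2.2 kcal/mol, keep 1.8 kcal/mol as margin; at least four of five counted steps lay inside. 64.7 kcal/mol less 2.2 kcal/mol leaves 62.5 kcal/mol; computed: 62.2 kcal/mol; the gap, 0.3 kcal/mol, lies inside the margin.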